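As drawn, `O[CH:9]=[O:1]` carries a hydroxyl group and a hydrogen on C9, which is doubly bonded to O1. Its partner `C[C:7](N)=[CH2:2]` has a methyl group and an amino group on C7, while C2 is an unsubstituted methylene end. The product `C[C:7]1(N)[CH:9](O)[O:1][CH2:2]1` is a four-membered ring holding one oxygen atom, in which C7 keeps its methyl and amino groups and C9 keeps its hydroxyl group.

Reading reactants against product, two bonds form: C7-C9 is a new bond between the two substituted carbons, and C2-O1 is a new bond between the methylene end and the carbonyl oxygen. C7-C2 drops to a single bond, and C9-O1 drops to a single bond as well. At the saddle point the reacting atoms form a ring of four atoms. The saddle point and the minima on both sides of it were optimised at B3LYP-D3(BJ)/def2-SVP in the gas phase; every other level enters as a single point on those structures.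

Two questions are then open. How high is the barrier of this step? And how does the number differ when the same structures are evaluated at another level?

A convention is needed at this point: what follows is electronic energy at B3LYP-D3(BJ)/def2-SVP in the gas phase wherever nothing else is named, with each barrier counted from the separated molecules.

The dispersion term can be isolated within the geometry's own level: at B3LYP-D3(BJ)/def2-SVP, in electronic energy, the D3(BJ) dispersion term lowers the barrier, counted from the separated molecules, by 4.8 kcal/mol. Turning to the levels with the triple-zeta basis set, going from B3LYP-D3(BJ)/def2-SVP to M06-2X/def2-TZVP//B3LYP-D3(BJ)/def2-SVP, in electronic energy in the gas phase, raises the barrier, counted from the separated molecules, by 1.8 kcal/mol. For the remaining level, going from B3LYP-D3(BJ)/def2-SVP to ωB97M-V/def2-TZVP//B3LYP-D3(BJ)/def2-SVP, in electronic energy in the gas phase, moves the barrier, counted from the separated molecules, by 0.8 kcal/mol, which counts as about the same.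

These statements concern this one saddle point and these levels only, and they carry no ranking of the levels against each other. What they leave to be stated are the barriers themselves. For the addition of `O=CO` to `C=C(C)N`, with the saddle point and the minima on both sides kept as optimised at B3LYP-D3(BJ)/def2-SVP, the barrier in electronic energy above the separated molecules in the gas phase comes to 65.0 kcal/mol at B3LYP-D3(BJ)/def2-SVP, 69.8 kcal/mol at B3LYP/def2-SVP, 66.7 kcal/mol at M06-2X/def2-TZVP and 65.8 kcal/mol at ωB97M-V/def2-TZVP.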